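Methyl, methoxy and trifluoromethyl groups sit beside the bond that links two rings in the three structures of this section. Both geometries and energies were computed with a neural network potential named OrbMol v2. Each structure below carries its own set of such groups on the atoms flanking that bond. In each the step is the passage of two joined aromatic rings through one plane.

Case A, `c12c(c(ccc2)Oc2cc(cc(c2)NC(c2n[n:2][n:4](-[c:3]3[cH:1]c(cc[c:5]3OC)OC)[c:8]2[CH3:6])=O)C(C)(C)C)C(=O)N(C1=O)[C@H]1CCC(NC1=O)=O`, joins a triazole ring through N4-C3 to a benzene ring. Next to the axis of case A, C8 bears a methyl group, N2 is bare, C5 bears a methoxy group and C1 bears a hydrogen. A second methoxy group sits on the ring atom bonded to C1. The triazole ring also carries an amide that leads to a benzene ring with a tert-butyl group, and an ether oxygen on that ring leads on to a phthalimide bearing a glutarimide ring.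

Case B, `c1(C2N[C@@H](COc3ccc(cc3C)F)CON=2)c[cH:13][c:10](-[c:11]2[c:12](nc[o:15]2)C)[c:14]([O:9]C)n1`, joins a pyridine ring through C10-C11 to an oxazole ring. Of the four atoms beside the axis of case B, C12 bears a methyl group, O15 is bare, C14 bears a methoxy group and C13 bears a hydrogen. The pyridine ring also carries an oxadiazine ring, and a methylene ether on that ring leads to a benzene ring with fluorine and methyl substituents.

Case C, `[c:21]1([CH3:24])[c:23](-[c:19]2[c:20](ccc[cH:16]2)[C:17](F)(F)F)[n:18]c2n1cccc2Nc1cc(c(cc1)-n1cc(nc1)C)OC`, joins the imidazole part of a fused imidazopyridine through C23-C19 to a benzene ring. Around C23-C19 of case C, C21 bears a methyl group, N18 is bare, C20 bears a trifluoromethyl group and C16 bears a hydrogen. An amine on the pyridine part leads to a benzene ring with a methoxy group and a methylimidazole ring.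

Common to all three is a ring with a methyl group on a carbon at one side of the axis and a bare nitrogen or oxygen at the other. The partner ring holds a hydrogen on one side and a methoxy or trifluoromethyl group on the other. The molecules differ in more than the groups beside the axis. How do the barriers of the three turns rank? The geometry of each step comes first, the energies after it.

Going through the plane brings C8 of case A past C1 and N2 past C5. In the form it leaves the angle between the two ring planes of case A is about 60°, at the transition state 0°, in the form it reaches about 65°. Where C8 of case A passes C1, the nearest approach is H6···H1 at 2.00 Å. In the flat form of case B C14 lines up with O15, and C13 with C12. At the saddle point the angle between the two ring planes of case B comes to 0°; it is about 50° in the form it leaves and about 50° in the form it reaches. At the saddle point, where C14 of case B meets O15, O9···O15 is down to 2.60 Å. Going through the plane brings C21 of case C past C16 and N18 past C20. The twist about C23-C19 of case C goes from about 50° in the form it leaves to 1° in the transition state and to about 50° in the form it reaches. On the edge where C21 of case C faces C16, the closest contact at the saddle point is H24···H16 at 2.06 Å. The group joined through C20-C17 of case C turns as well.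

Gas-phase electronic energy is meant, counted from the first minimum. The calculation finds a climb of 13.0 kcal/mol to the saddle point for case A and a climb of 2.6 kcal/mol to the saddle point for case B. It gives a barrier of 7.9 kcal/mol for case C as well. One starting conformer of each molecule was followed. End minus start of case A comes to 0.5 kcal/mol, and the two count as level, and the end of case B lies at 0.1 kcal/mol against the start, which counts as level. The potential was fitted to ωB97M-V/def2-TZVPD. The step of case C ends 2.0 kcal/mol above its start. A single way over the top was computed per molecule, and more may exist. Set side by side, the three barriers give one order. Ranked by rising barrier: case B, case C, case A.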